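Begin with the bonds: in `C1CO[B:4]([CH2:1][CH:2]=[CH2:5])O1.CCC[CH:8]=[O:7]>>CCC[C@@H:8]([CH2:5][CH:2]=[CH2:1])[O:7][B:4]1OCCO1` you have to make C5-C8 and B4-O7, and you have to break C1-B4. The step drawn here, read from left to right, is an allylboration of an aldehyde. Now read the structures. C5 is the end carbon of the double bond, C8 is the aldehyde carbon, and B4 carries C1. C2-C1 rises to a double bond, C5-C2 drops to a single bond, and O7-C8 drops to a single bond. Go round the reacting atoms and you pass B4, O7, C8, C5, C2 and C1: a ring of six atoms at the transition state, in a boat.

How high is the barrier of this step? Before you answer, ask what the word means, since one saddle point can be quoted as several correct numbers. Which kind of energy do you take, and where do you start the count?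

Here is our starting convention: unless something else is named, an energy here is an electronic energy at ωB97M-V/def2-TZVP on geometries from B3LYP-D3(BJ)/def2-SVP in the gas phase, and a barrier is counted from the separated molecules. On that footing the calculation gives a 13.5 kcal/mol barrier in electronic energy above the separated molecules at ωB97M-V/def2-TZVP//B3LYP-D3(BJ)/def2-SVP in the gas phase. Bring in the vibrations at their zero point and you reach a 15.9 kcal/mol barrier in electronic energy with zero-point energy above the separated molecules at ωB97M-V/def2-TZVP//B3LYP-D3(BJ)/def2-SVP in the gas phase.

What is next on the ladder? The enthalpy of activation is the difference in enthalpy between the transition state and the reactants at constant pressure. For this step you find a 14.5 kcal/mol barrier in enthalpy above the separated molecules at ωB97M-V/def2-TZVP//B3LYP-D3(BJ)/def2-SVP in the gas phase.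

And free energy? Here the step has a 32.1 kcal/mol barrier in free energy (harmonic, 1 atm) above the separated molecules at ωB97M-V/def2-TZVP//B3LYP-D3(BJ)/def2-SVP in the gas phase. Treat the low modes differently and you get a 31.3 kcal/mol barrier in free energy (low modes after Grimme, 1 atm) above the separated molecules at ωB97M-V/def2-TZVP//B3LYP-D3(BJ)/def2-SVP in the gas phase. Now change the standard state, and the harmonic treatment gives a 30.2 kcal/mol barrier in free energy (harmonic, 1 M) above the separated molecules at ωB97M-V/def2-TZVP//B3LYP-D3(BJ)/def2-SVP in the gas phase. The Grimme treatment gives a 29.4 kcal/mol barrier in free energy (low modes after Grimme, 1 M) above the separated molecules at ωB97M-V/def2-TZVP//B3LYP-D3(BJ)/def2-SVP in the gas phase.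

From where do you count? Until now the count has run from the separated molecules, but the two molecules also form a complex. From that zero you have a 19.7 kcal/mol barrier in electronic energy above the complex of the two partners at ωB97M-V/def2-TZVP//B3LYP-D3(BJ)/def2-SVP in the gas phase. The free energy gives a 24.6 kcal/mol barrier in free energy (harmonic, 1 atm) above the complex of the two partners at ωB97M-V/def2-TZVP//B3LYP-D3(BJ)/def2-SVP in the gas phase. Counted from the complex of the two partners the barrier in electronic energy at B3LYP-D3(BJ)/def2-SVP in the gas phase is 8.8 kcal/mol higher than counted from the separated molecules. One caution: in a basis of this size each partner borrows the other's basis functions once the two are close, which lowers the complex and the transition state by a few kcal/mol against the separated molecules (basis-set superposition).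

Where does the step lead? The path has a reaction energy of -32.6 kcal/mol in electronic energy between the minima at the two ends of the path at B3LYP-D3(BJ)/def2-SVP in the gas phase. It has a reaction energy of -32.8 kcal/mol in electronic energy between the minima at the two ends of the path at ωB97M-V/def2-TZVP//B3LYP-D3(BJ)/def2-SVP in the gas phase.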